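The forecaster had before it only the drawn structures, the list of bonds that change, and the level and medium of the calculation; it saw no energy, no distance and no bond order. The reactant is `CCCN1CC1`, a three-membered ring of one nitrogen and two carbons with a propyl chain on the nitrogen. With labels it reads `C[CH2:8][CH2:2][N:6]1C[CH2:9]1`. C2 is the chain carbon attached to N6, C8 is the next carbon of the chain, and C9 is a ring carbon that carries H9. In the step, C8-C2 breaks, C9-H9 breaks, and C8-H9 forms. The outer two carbons of the chain leave with H9 as `CC`. What remains is `[CH2-:2][N+:6]1=[CH:9]C1`, drawn with a formal negative charge on C2, a formal positive charge on N6 and a double bond from N6 to C9 inside the ring.

The forecaster reasoned that the drawn product would be a very high-energy species, since it would carry separated charges with no polar or conjugating group to stabilise them. It reasoned further that the structures should offer no help. To the forecaster the hydrogen on the ring carbon was not especially acidic, and the departing ethyl group was thought to be unactivated. The forecaster concluded that the barrier should lie in the range of the homolysis of a simple carbon-carbon bond or above it. For the geometry, the forecaster argued that a product so high in energy should have a transition state that looks like it. The forecaster pictured the breaking carbon-carbon bond as stretched and largely broken there. It expected the hydrogen transfer to be well advanced too, with the new bond from H9 to the leaving carbon already shortened toward a normal carbon-hydrogen distance. The transition state was expected to be late.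

The geometry of the saddle point comes next, bond by bond. The hydrogen starts on the ring, where the optimised reactant has a C9-H9 distance of 1.10 Å at the reactant end of the path, and the saddle point shows a C9-H9 distance of 1.36 Å at the transition state. On the side of the receiving carbon, the optimised saddle point has a C8-H9 distance of 1.45 Å. The forecast of 1.45 Å for C8-H9 is exactly the calculated value and counts as a hit. The bond within the chain starts from a C8-C2 distance of 1.54 Å at the reactant end of the path, and the calculation finds a C8-C2 distance of 2.71 Å at the transition state. For this separation, the forecast of 2.15 Å for C8-C2 is 0.56 Å shorter than the calculated value.

Distances alone do not say how far each bond has come, and bond orders are the next thing to consult. As a convention, charges are IAO charges and bond orders are Wiberg bond orders in the IAO basis, at B3LYP-D3(BJ)/def2-SVP. In the hydrogen transfer, C8-H9 has made 48% of its change in bond order at the transition state, and C9-H9 has made 48% of its change in bond order. For the carbon-carbon bond, C8-C2 has made 68% of its change in bond order. Over these bonds, the three forming and breaking bonds have made 55% of their change in bond order on average. The bond from C2 to N6, drawn single on both sides, shows a bond order of 1.41 for C2-N6. On the place of the saddle point along the path, the blind forecast that the transition state would be late does not hold: this is a central transition state.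

The remaining question is how high the saddle point lies. Here energies are given in electronic energy at ωB97M-V/def2-TZVP//B3LYP-D3(BJ)/def2-SVP in the gas phase, unless something else is named, and a barrier is counted from the minimum at the reactant end of the path. The ends of the path are separated by a reaction energy in electronic energy between the minima at the two ends of the path at ωB97M-V/def2-TZVP//B3LYP-D3(BJ)/def2-SVP in the gas phase that comes to 59.6 kcal/mol. The climb to the saddle point comes out as a barrier of 96.7 kcal/mol in electronic energy above the minimum at the reactant end of the path at ωB97M-V/def2-TZVP//B3LYP-D3(BJ)/def2-SVP in the gas phase. The blind forecast of 88.0 kcal/mol for the barrier in electronic energy above the minimum at the reactant end of the path at ωB97M-V/def2-TZVP//B3LYP-D3(BJ)/def2-SVP in the gas phase lies 8.7 kcal/mol under the calculated value.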